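In `CC[c:5]1o[cH:7][cH:8][cH:6]1.N#C[C:3]#[C:4]C#N>>CC[C@:5]12O[C@H:7]([CH:8]=[CH:6]1)[C:4](C#N)=[C:3]2C#N` the bonds to be made are C5-C3 and C7-C4, and the bonds that change their order are C6-C8, C5-C6, C8-C7 and C3-C4. The step drawn here, read from left to right, is a Diels-Alder reaction with an alkyne as the dienophile.

What are the two molecules? One is `CC[c:5]1[cH:6][cH:8][cH:7]o1`, a furan: a five-membered ring of the oxygen atom and C5, C6, C8 and C7, drawn with double bonds at C5-C6 and C8-C7. The other is `N#C[C:3]#[C:4]C#N`, a chain of four carbon atoms with a nitrogen atom at each end. C3 and C4 share its triple bond, and each of them bears a cyano group.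

Which atoms meet? C5 and C7 are the two ring carbons bonded to the oxygen atom. C5 bonds to C3, and C7 bonds to C4.

What sits at these atoms? C5 bears an ethyl group, while C7 bears a hydrogen atom, as do C6 and C8. The two ends of the furan's carbon chain thus differ as drawn, and each end of the alkyne carries the same group.

Does any bond break outright? None does. C5-C6 drops to a single bond, and C8-C7 drops to a single bond. C6-C8 rises to a double bond. C3-C4 is triple in the alkyne and double in the product. At the saddle point the reacting atoms form a ring of six atoms.

What is new in the product? A ring of six carbon atoms has closed through the two new bonds, and the oxygen atom now spans that ring, linking C5 and C7. C5 now bears the ethyl group, the oxygen atom, C6 and C3; C7 bears its hydrogen atom, the oxygen atom, C8 and C4.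

The geometries come from B3LYP-D3(BJ)/def2-SVP; the barriers, electronic energies in the gas phase, count from the separated molecules. 11.0 kcal/mol at B3LYP-D3(BJ)/def2-SVP, 12.6 kcal/mol at B3LYP-D3(BJ)/def2-TZVP: this step's barrier moves by +1.6 kcal/mol between the two. Of its class 78 steps are computed alike: for them that move has a median of +2.5 kcal/mol, and eight of ten lie between +1.6 kcal/mol and +3.1 kcal/mol: this step lies at the lower edge of that span. What to allow for on a next step of this class computed alike: 0.9 kcal/mol around the barrier at B3LYP-D3(BJ)/def2-SVP with the class's median added, as in eight of ten or more of these steps. This step's own sum, 13.5 kcal/mol, misses its barrier at B3LYP-D3(BJ)/def2-TZVP by 0.9 kcal/mol: within the allowance; with nothing added the two barriers lie 1.6 kcal/mol apart; this step is itself among the 78 steps counted.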